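In `CC(=O)O/[CH:6]=[CH:4]/[CH:9]=[CH2:8].C[N:2]=[O:1]>>CC(=O)O[C@H:6]1[CH:4]=[CH:9][CH2:8][N:2](C)[O:1]1`, an acetoxy group sits on C6, bound through its ester oxygen, at one end of the diene `[CH2:8]=[CH:9]/[CH:4]=[CH:6]/OC(C)=O`; the other end, C8, is a methylene end, and the inner carbons C4 and C9 each bear one hydrogen. The partner `C[N:2]=[O:1]` is nitrosomethane: its nitrogen N2 bears a methyl group and is double-bonded to the terminal oxygen O1. The acetoxy group and C9 stand trans across the C4-C6 double bond. As drawn, from left to right, this step is a hetero-Diels-Alder reaction of a diene with a heterodienophile. Two bonds form: C8-N2 joins the methylene end to the nitrogen, and C6-O1 joins the acetoxy-bearing carbon to the oxygen. Within the diene, C4-C6 drops to a single bond, C8-C9 drops to a single bond and C9-C4 rises to a double bond. In the partner, N2-O1 drops to a single bond. The product `CC(=O)O[C@H:6]1[CH:4]=[CH:9][CH2:8][N:2](C)[O:1]1` has a new six-membered ring; C6 now bears the acetoxy group, one hydrogen and O1 and is a stereocentre, C8 bears two hydrogens and N2, and N2 bears the methyl group, C8 and O1. At the saddle point the reacting atoms form a ring of six atoms, and its shape is exo, with the methyl group as the reference group. The two barriers are taken from the separated molecules; one level serves throughout, B3LYP-D3(BJ)/def2-SVP, for geometries and harmonic frequencies too; free energies are for ideal gases at 1 atm each, 298.15 K; in this class two molecules meet at the saddle point. A free energy of activation holds more than the electronic barrier: the changes in zero-point energy and thermal enthalpy, and the entropy change times minus the temperature. For this step the calculation gives 8.1 kcal/mol in electronic energy and 23.8 kcal/mol in free energy: its correction is +15.7 kcal/mol. Two molecules become one unit at the saddle point, so free motion turns into vibration: the entropy term alone comes to +14.5 kcal/mol. Among 630 steps of this class the correction runs from +14.2 kcal/mol to +15.9 kcal/mol in four cases of five, with +15.1 kcal/mol as its median; the step told here lies inside that range. With 15.1 kcal/mol added, the electronic barrier met the barrier in free energy within 0.9 kcal/mol in at least four of five counted steps; the same serves for a further step of the class. For this step the sum is 23.2 kcal/mol, the computed barrier 23.8 kcal/mol: a gap of 0.6 kcal/mol, inside the margin.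

How often such an estimate holds was counted on some computed cases of the class; for further cases it may hold less often.

B3LYP-D3(BJ)/def2-SVP puts this step's electronic barrier too low: on the same geometries ωB97M-V/def2-TZVP gives 18.2 kcal/mol.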